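The groups on the reacting atoms can be read off the drawn reaction, `Fc1cccc([C:1]#[N+:2][N-:3][C:4](c2ccccc2)=[O:5])c1>>Fc1cccc(-[c:1]2[o:5][c:4](-c3ccccc3)[n:3][n:2]2)c1`. C1 carries a phenyl ring with fluorine in the meta position and is drawn with a triple bond to N2, which bears a formal positive charge. N3, next along the chain, bears a formal negative charge and is joined to C4, which carries an unsubstituted phenyl ring and a double bond to O5. The chain of C1, N2, N3, C4 and O5 has C1 and O5 at its ends, so a new bond between them closes a ring: C1-O5 forms. The product holds a five-membered ring of two carbons, two nitrogens and one oxygen, with an aryl ring on each of its carbons.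

As drawn, from left to right, this step is a ring closure of an N-acyl nitrile imine to a 1,3,4-oxadiazole.

The saddle point of this step and the minima on both sides were optimised at B3LYP-D3(BJ)/def2-SVP, and every other level named here is a single point on those structures. How much does the barrier differ from one level to the next? How high is it at each level, and what energy separates the two sides? What follows is electronic energy at B3LYP-D3(BJ)/def2-SVP in the gas phase wherever nothing else is named, with each barrier counted from the reactant at its lowest located minimum.

The shifts come first, one functional after another and one basis set after another. To begin, in electronic energy in the gas phase, the change from B3LYP-D3(BJ)/def2-SVP to B3LYP/6-31G(d)//B3LYP-D3(BJ)/def2-SVP moves the barrier, counted from the reactant at its lowest located minimum, by 0.7 kcal/mol, which counts as about the same. For the dispersion term, the calculation has this: at B3LYP-D3(BJ)/def2-SVP, in electronic energy, the D3(BJ) dispersion term lowers the barrier, counted from the reactant at its lowest located minimum, by 1.2 kcal/mol. Then comes a further functional: in electronic energy in the gas phase, the change from B3LYP-D3(BJ)/def2-SVP to M06-2X/6-31G(d)//B3LYP-D3(BJ)/def2-SVP moves the barrier, counted from the reactant at its lowest located minimum, by 0.5 kcal/mol, which counts as about the same. For the first of two levels with a third functional, in electronic energy in the gas phase, the change from B3LYP-D3(BJ)/def2-SVP to ωB97X-D/6-311+G(d,p)//B3LYP-D3(BJ)/def2-SVP moves the barrier, counted from the reactant at its lowest located minimum, by 0.2 kcal/mol, which counts as about the same. For the second of the two, in electronic energy in the gas phase, the change from B3LYP-D3(BJ)/def2-SVP to ωB97X-D/def2-TZVP//B3LYP-D3(BJ)/def2-SVP moves the barrier, counted from the reactant at its lowest located minimum, by 0.5 kcal/mol, which counts as about the same.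

Now the barriers themselves, in the same order of levels. With the saddle point and the minima on both sides kept as optimised at B3LYP-D3(BJ)/def2-SVP, the barrier in electronic energy above the reactant at its lowest located minimum in the gas phase comes to 6.5 kcal/mol at B3LYP-D3(BJ)/def2-SVP, 5.7 kcal/mol at B3LYP/6-31G(d), 7.7 kcal/mol at B3LYP/def2-SVP, 6.9 kcal/mol at M06-2X/6-31G(d), 6.6 kcal/mol at ωB97X-D/6-311+G(d,p) and 7.0 kcal/mol at ωB97X-D/def2-TZVP.

The reaction energies take the same order. The calculation places the two sides of the step at a reaction energy in electronic energy between the separate, relaxed molecules of the two sides at B3LYP-D3(BJ)/def2-SVP in the gas phase that comes to -32.7 kcal/mol. Next stands a reaction energy in electronic energy between the separate, relaxed molecules of the two sides at B3LYP/6-31G(d)//B3LYP-D3(BJ)/def2-SVP in the gas phase that comes to -35.3 kcal/mol. Then comes a reaction energy in electronic energy between the separate, relaxed molecules of the two sides at B3LYP/def2-SVP//B3LYP-D3(BJ)/def2-SVP in the gas phase that comes to -31.8 kcal/mol. The further functional brings a reaction energy in electronic energy between the separate, relaxed molecules of the two sides at M06-2X/6-31G(d)//B3LYP-D3(BJ)/def2-SVP in the gas phase that comes to -42.1 kcal/mol. The third functional brings a reaction energy in electronic energy between the separate, relaxed molecules of the two sides at ωB97X-D/6-311+G(d,p)//B3LYP-D3(BJ)/def2-SVP in the gas phase that comes to -37.6 kcal/mol. The order ends with a reaction energy in electronic energy between the separate, relaxed molecules of the two sides at ωB97X-D/def2-TZVP//B3LYP-D3(BJ)/def2-SVP in the gas phase that comes to -38.2 kcal/mol.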